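Groups on the reacting atoms, as drawn, in `[CH:1]#[N+:7][CH2-:9].C[C:6]#[C:3]c1cccc(C(F)(F)F)c1>>C[C:6]1=[C:3](c2cccc(C(F)(F)F)c2)[CH2:9][N:7]=[CH:1]1`: the alkyne carbon C6 carries a methyl group, and the other alkyne carbon, C3, carries a phenyl ring with a trifluoromethyl group meta to the point of attachment. The alkyne has two different ends, a methyl end and an aryl end. Its partner is a bare chain of three heavy atoms with hydrogen as the only substituent. C1 bears one hydrogen and is triple-bonded to N7, the atom with the formal positive charge. N7 is singly bonded to C9, a methylene end with the formal negative charge. The ends of this chain differ too: one hydrogen on C1, two on C9.

The drawing pairs them like this: C1-C6 forms, joining the one-hydrogen end of the chain to the methyl-bearing alkyne carbon, and C9-C3 forms, joining the methylene end to the aryl-bearing alkyne carbon. C6-C3, a triple bond in the alkyne, drops to a double bond. The product contains a new five-membered ring and carries no formal charges. In that ring, C1 and N7 share a double bond, and C9 is a neutral methylene bonded to C3 and N7.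

We have computed 30 reactions of this reaction's class ourselves and counted them into a card (the numbers of one class's reactions, counted together); as drawn, each of them is a 1,3-dipolar cycloaddition of a nitrile ylide to an alkyne; these reactions all pair a nitrile ylide with a disubstituted alkyne. A barrier counts from the complex of the two partners; all energies are electronic, at ωB97M-V/def2-TZVP//B3LYP-D3(BJ)/def2-SVP in the gas phase. The card's barriers have a median of 13.1 kcal/mol; eight of ten lie between 10.8 kcal/mol and 16.2 kcal/mol. On its own members, one left out at a time, the card's estimate errs by 1.7 kcal/mol on the mean and stays within two kcal/mol for 70% of them. For this reaction, left out of the count, the card says 13.1 kcal/mol. Computed, this reaction's barrier comes to 13.9 kcal/mol. The range of eight in ten of the card's barriers has this one inside it. By 0.8 kcal/mol the estimate is too low: a miss smaller than the card's mean error, 1.7 kcal/mol. At the saddle point, in eight of ten of the card's reactions C1-C6 measures between 2.33 Å and 2.51 Å; the card's estimate is 2.45 Å, the calculated length 2.33 Å; in eight of ten of the card's reactions C9-C3 measures between 2.42 Å and 2.63 Å; the card's estimate is 2.49 Å, the calculated length 2.54 Å. C9-C3 is the longer of the two forming bonds in the card's estimate and in the calculation alike.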